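Every bond stays in place across this step, and the drawing at the end repeats the drawing at the start. We put up `c1c2c(c(OC)c([cH:8][c:4]2[n:2](-[c:3]2[c:7]3ccccc3nc[cH:6]2)[cH:1]1)OC)OC`, molecule A, an indole with methoxy groups on its benzene ring, joined through its ring nitrogen N2 to C3 of a quinoline. Beside it we put `S(N)(=O)(=O)c1c2cc[cH:13][c:12](-[c:9]3[c:16]4[n:15]cc(cn4n[cH:10]3)-c3ccc(cc3)N3[C@@H](CNC[C@@H]3C)C)[c:11]2ccc1`, molecule B, where C9 of a pyrazole ring, fused to a pyrimidine, carries C12 of a naphthalene bearing a sulfonamide group. Each shows a biaryl-type turn through the plane. In both drawings the axis leaves a five-membered ring and enters a six-membered ring, and each of those rings belongs to a fused pair. Behind the energies and geometries stands a neural network potential named OrbMol v2. The drawings part at the axis itself: in molecule A it starts from a ring nitrogen, and in molecule B from a ring carbon. Next to the axis of molecule A, C1 bears a hydrogen, C4 belongs to a fused ring, C6 bears a hydrogen and C7 belongs to a fused ring. Of the four atoms beside the axis of molecule B, C11 belongs to a fused ring, C13 bears a hydrogen, C16 belongs to a fused ring and C10 bears a hydrogen. In the flat form of molecule A C4 lines up with C6, and C1 with C7. At the saddle point C16 of molecule B faces C13 and C10 faces C11. Now we look one atom along from each fused edge of the five-membered ring: the carbon bonded to C4 carries H8, while the atom bonded to C16 is the ring nitrogen N15. In the first minimum the twist about N2-C3 of molecule A is about 55°, at the saddle point 6°, in the second minimum about 55°. The angle between the two ring planes of molecule B moves from about 50° through 2° at the saddle to about 50°. On the edge where C4 of molecule A faces C6, the closest contact at the transition state is H8···H6 at 1.75 Å. On the edge where C16 of molecule B faces C13, the closest contact at the transition state is N15···H13 at 2.12 Å. Which of the two climbs further to its saddle point? Gas-phase electronic energy is meant, measured from the starting minimum. The board now carries a climb of 15.6 kcal/mol to the saddle point for molecule A and a barrier of 6.2 kcal/mol for molecule B. A single starting conformer stands behind each barrier. The end of molecule A lies at 0.0 kcal/mol against the start, which counts as level. End minus start of molecule B comes to 0.0 kcal/mol, and the two count as level. Molecule A has the higher barrier, 9.4 kcal/mol above that of molecule B. Each path on our board passes the edges in the pairings we wrote down. Each molecule has one located saddle point here, and more may exist. Both profiles come from one calculation, carried from start to end. The potential approximates ωB97M-V in def2-TZVPD. We also keep in view what sits away from the axis: the methoxy groups on molecule A, and the sulfonamide group and the dimethylpiperazine on a phenyl ring in molecule B. These are different molecules, so a gap in barrier need not come from the axis alone.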